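`CC(C)(C)[S@:9](=[O:5])[S:6][CH2:7]c1ccoc1`

The bonds to make and break are H7-O5, H7-C7 and S6-S9, in the reaction as drawn: `CC(C)(C)[S@:9](=[O:5])[S:6][CH2:7]c1ccoc1>>CC(C)(C)[S:9][OH:5].c1cc([CH:7]=[S:6])co1`. As drawn, from left to right, this step is a syn elimination of a thiosulfinate over five centres, giving a thiocarbonyl compound and a sulfenic acid. The left side is one molecule. In it, S9 carries a tert-butyl group, a double bond to O5 and a single bond to S6, and it is drawn with a defined configuration. S6 is joined to C7, a methylene carbon that holds H7, a second hydrogen and a furan ring, attached through a ring carbon that has no bond to the ring oxygen. On this side, S6 and O5 carry no further group. The right side is two separate molecules: the sulfenic acid, with the tert-butyl group on S9, and the thiocarbonyl compound, with the furan ring and one hydrogen on C7. H7 passes from C7 to O5, making H7-O5 the new bond, and H7-C7 is lost. S6-S9 breaks, and the two molecules come apart. C7-S6 rises to a double bond, and S9-O5 drops to a single bond. H7, C7, S6, S9 and O5 are the five atoms of the ring at the transition state. A reaction energy is the difference between the separate, relaxed molecules of the two sides; the energies are electronic, in the gas phase; the two levels differ in how the energy is computed, not in the structures: the geometries are those of B3LYP-D3(BJ)/def2-SVP. This step's reaction energy reads 16.0 kcal/mol at M06-2X/def2-TZVP and 17.8 kcal/mol at ωB97M-V/def2-TZVP: a shift of +1.8 kcal/mol. In this class, with 96 steps counted, the median shift is +1.5 kcal/mol, with eight of ten between +0.9 kcal/mol and +2.0 kcal/mol; this step, one of those counted, lies inside that span. On a further step of the class, the estimate of the reaction energy at ωB97M-V/def2-TZVP is the value at M06-2X/def2-TZVP plus 1.5 kcal/mol, with a margin of 0.6 kcal/mol (how far that span reaches from its median); the margin tells how well the one level can stand in for the other in this class, not how accurate either is. Worked on this step, 16.0 kcal/mol plus 1.5 kcal/mol makes 17.5 kcal/mol, where ωB97M-V/def2-TZVP gives 17.8 kcal/mol, 0.3 kcal/mol away, inside the margin; if the 1.5 kcal/mol is left out, the gap comes to 1.8 kcal/mol.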